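Looking at `C1CCC([C:9](=[O:1])[SiH3:5])C1>>C1CCC([C:9][O:1][SiH3:5])C1`, how do I read the making of Si5-O1 and the breaking of Si5-C9?

The step drawn here, read from left to right, is a 1,2-shift of silicon from carbon to oxygen in an acylsilane.

Start with the reactant, `[O:1]=[C:9]([SiH3:5])C1CCCC1`. C9 is a carbonyl carbon: it carries a double bond to O1, a single bond to Si5 and a single bond to a cyclopentyl group. Si5 bears three hydrogens and has C9 as its fourth partner. O1 has C9 as its only partner. On the product side, `[SiH3:5][O:1][C:9]C1CCCC1`, Si5-O1 is the new bond and Si5-C9 is lost. O1 now stands between C9 and Si5, and C9-O1 drops to a single bond. C9 has two neighbours, O1 and the cyclopentyl group, and it carries no hydrogen: the product is a neutral carbene.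

All energies are electronic energies in the gas phase; a reaction energy is the difference between the reactant and the product, each at its lowest located minimum; the two levels differ in how the energy is computed, not in the structures: the geometries are those of B3LYP-D3(BJ)/def2-SVP. At B3LYP-D3(BJ)/def2-SVP this step's reaction energy is 35.1 kcal/mol; at B3LYP-D3(BJ)/def2-TZVP it is 30.6 kcal/mol, a shift of -4.5 kcal/mol. Within the class, over 105 counted steps, the median shift is -3.7 kcal/mol, with eight of ten between -4.2 kcal/mol and -3.3 kcal/mol; this step, one of those counted, lies under that span. For a further step in this class, the estimate of the reaction energy at B3LYP-D3(BJ)/def2-TZVP is the value at B3LYP-D3(BJ)/def2-SVP less 3.7 kcal/mol, usually to within 0.5 kcal/mol, as far as that span reaches from the median; the margin tells how well the one level can stand in for the other in this class, not how accurate either is. For this step the rule yields 35.1 kcal/mol less 3.7 kcal/mol, that is 31.4 kcal/mol, against 30.6 kcal/mol at B3LYP-D3(BJ)/def2-TZVP, a gap of 0.8 kcal/mol, outside the margin.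

How often such an estimate holds was counted on some computed cases of the class; for further cases it may hold less often.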